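As drawn, the alkene `C/[C:9]([C:3]#N)=[CH:4]/[N:1](C)C` carries a methyl group and a cyano group on C9, and a hydrogen and a dimethylamino group on C4. The step in question is `C/[C:9]([C:3]#N)=[CH:4]/[N:1](C)C>>C[N:1](C)[C:3]#N.C[C:9]#[CH:4]`. The cyano carbon C3 is joined to C9 and the nitrogen N1 is joined to C4, so these two atoms stand on neighbouring alkene carbons. N1-C3 forms, while C9-C3 and N1-C4 break. C9-C4 rises to a triple bond, and the product side holds two separate molecules, one with the cyano group on N1 and one with the methyl group on the new triple bond. The reacting atoms N1, C3, C9 and C4 form a ring of four atoms at the transition state. By bond order is meant the Wiberg bond order in the IAO basis, by charge the IAO charge, at B3LYP-D3(BJ)/def2-SVP.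

The blind forecaster reasoned that a four-centre shift would suit a migrating carbon poorly. It reasoned that trading a carbon-carbon double bond for a triple bond would cost energy. The forecaster concluded that both features would weigh on the barrier. The forecaster reasoned that conjugation between N1 and the alkene would leave N1-C4 short at the start and obliged to stretch a long way. The forecaster expected the forming N1-C3 contact to be still long at the transition state. The forecaster concluded that N1-C4 would be further along than N1-C3 at that point.

The path starts with N1-C4 measuring 1.36 Å at the reactant end of the path and C9-C3 measuring 1.43 Å. The optimised structure between the two ends has lengths of 1.47 Å for N1-C3 and 1.68 Å for C9-C3 and 2.23 Å for N1-C4 at the transition state. For the new bond, the path finishes with N1-C3 measuring 1.33 Å at the product end of the path. On the contact between the nitrogen and the cyano carbon, the blind forecast of 2.05 Å for N1-C3 at the transition state was 0.58 Å too long. The forecast of 1.80 Å for N1-C4 was 0.43 Å too short.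

How far has each bond come? The calculation assigns a bond order of 0.90 for N1-C3 and a bond order of 0.31 for N1-C4. N1-C3 has made 74% of its change in bond order, and N1-C4 has made 75% of its change in bond order. Set against each other, the blind forecast that N1-C4 would be further along than N1-C3 at the transition state does not hold: at the transition state, N1-C4 and N1-C3 are about equally far along. At the old bond between the cyano group and the alkene, C9-C3 has made 42% of its change in bond order at the transition state, and at the transition state, C9-C3 is less advanced than N1-C3. The bond order of C9-C3 at the transition state, 0.66, is larger than that of N1-C4, 0.31. Between the former alkene carbons stands a bond order of 2.15 for C9-C4 at the transition state.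

What does the charge do on those two carbons? The calculation sets C4 with a charge of 0.00 e at the reactant end of the path beside C4 with a charge of -0.13 e at the transition state. Likewise it has C9 with a charge of -0.14 e at the reactant end of the path beside C9 with a charge of -0.02 e at the transition state. On average the three forming and breaking bonds stand at 63% of their change in bond order, with a synchronicity of 0.83 at the transition state. Where does this place the structure between reactant and product? The saddle point is late.

What remains is the height of the step. Unless something else is named, an energy here is an electronic energy at ωB97M-V/def2-TZVP on geometries from B3LYP-D3(BJ)/def2-SVP in the gas phase, and a barrier is counted from the minimum at the reactant end of the path. For the step as a whole the calculation gives a barrier of 99.3 kcal/mol in electronic energy above the minimum at the reactant end of the path at ωB97M-V/def2-TZVP//B3LYP-D3(BJ)/def2-SVP in the gas phase. The blind forecast of 52.0 kcal/mol for the barrier in electronic energy above the minimum at the reactant end of the path at ωB97M-V/def2-TZVP//B3LYP-D3(BJ)/def2-SVP in the gas phase was 47.3 kcal/mol too low. The same path finishes with a reaction energy in electronic energy between the minima at the two ends of the path at ωB97M-V/def2-TZVP//B3LYP-D3(BJ)/def2-SVP in the gas phase that comes to 42.0 kcal/mol.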